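`CC[N-:8]/[N+:5](C)=[N:4]/C.FC(F)[C:2]#[CH:7]`

The ring of atoms in which the bonds change runs N8, N5, N4, C7, C2 and back to N8, and it can be traced in the reaction as drawn: `CC[N-:8]/[N+:5](C)=[N:4]/C.FC(F)[C:2]#[CH:7]>>CC[N:8]1[N:5](C)[N:4](C)[CH:7]=[C:2]1C(F)F`. At the saddle point these five reacting atoms form a ring. On the left stand two molecules, `CC[N-]/[N+](C)=N/C` and `C#CC(F)F`; on the right stands one, `CCN1C(C(F)F)=CN(C)N1C`. As drawn, from left to right, this step is a 1,3-dipolar cycloaddition of an azimine to an alkyne.

The azimine is a chain of three nitrogens. N8 sits at one end, carries an ethyl group through its methylene carbon, and is drawn with a negative formal charge. N5 is the middle nitrogen; it carries a methyl group and a positive formal charge, and it is joined to N8 by a single bond and to N4 by a double bond. N4 is the other end and carries a methyl group of its own. Every nitrogen of the chain thus bears one carbon group, and the two ends differ: ethyl at N8, methyl at N4.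

The alkyne is a terminal one. C7 is the end carbon and carries a hydrogen. C2 is the inner carbon and carries the difluoromethyl group, whose carbon holds two fluorines and a hydrogen. The two ends of this triple bond differ as well.

Reading the drawing as a synthetic chemist, I see the two molecules join end to end. The methyl-bearing end of the chain meets the hydrogen-bearing alkyne carbon, and the ethyl-bearing end meets the carbon with the difluoromethyl group. Two bonds form: N4-C7 and N8-C2. In the same step N4-N5 drops to a single bond and C7-C2 drops to a double bond. Nothing breaks outright: all the atoms of both molecules end up in the one product.

That product has a ring of five atoms, three nitrogens in a row and two carbons, and it is drawn with no formal charges. The ethyl group and both methyl groups stay on their nitrogens, the difluoromethyl group stays on C2 and the hydrogen stays on C7, so no group moves. Every ring atom carries one substituent.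

How far have the two new bonds come at the saddle point, and where does this step stand among others of its kind?

At B3LYP-D3(BJ)/def2-SVP in the gas phase: electronic energies, counted from the complex of the two partners; a bond's progress is the share made of its change in Wiberg bond order between the path's two ends. The barrier comes to 17.3 kcal/mol, the reaction energy to -51.3 kcal/mol. The saddle point has N4-C7 at 2.07 Å (bond order 0.38) and N8-C2 at 2.21 Å (bond order 0.31). On the mean the two forming bonds have come 32% of their way at the saddle point; the 158 steps of its class computed alike show a median of 30%, eight of ten between 28% and 32%: this step lies at the upper edge of that span, within a point of its end. Halved at the median of their reaction energies, -51.5 kcal/mol, these steps show a median of 29% at the saddle points of the more downhill half and of 30% in the other half: within a point of each other: in this class the two halves do not part; this step is of the less downhill half. Three classes, computed alike and ordered by their median reaction energies, each with that median and, behind it, the median of how far the bonds have come at its saddle points: this step's class, 158 steps: -51.5 kcal/mol, 30%; a [3,3]-sigmatropic rearrangement of an allylic cyanate or thiocyanate to an isocyanate or isothiocyanate, 162 steps: -29.8 kcal/mol, 38%; a [2+2] cycloreversion of a cyclobutanone to a ketene and an alkene, 32 steps: +22.7 kcal/mol, 52%. A next step of this step's class has 2 points to allow for around the class's median: eight of ten or more of its steps keep within that.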